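Look first at what surrounds the reacting atoms in this step: `[CH:5](=[CH2:8])CN(c1[c:3]c(ccc1O)S(=O)(N(CC)CC)=O)C(=O)c1[nH]c(c2C(=O)CCCCc21)C>>C1CC(c2c(C)[nH]c(C(N3C[C@H:5]([CH2:8])[c:3]4c(S(N(CC)CC)(=O)=O)ccc(c34)O)=O)c2CC1)=O`. C3 is a ring carbon with an open valence. What are its neighbours? On one side stands the ring carbon bearing the diethylsulfonamide group, and on the other the ring carbon bearing the amide nitrogen. That nitrogen also carries the allyl group, in which C5 is the inner alkene carbon, double-bonded to the terminal C8. Read left to right, the step is a five-membered ring closure by an aryl radical on an allyl group. Which bonds change? The bond C5-C3 forms, and C8-C5 drops to a single bond.

What would you expect from the structures alone? The forecaster reasoned that an aryl radical at C3 would be very reactive and unstabilised by the ring. The forecaster reasoned that a strong new carbon-carbon bond would replace only an alkene pi bond, so the step should be strongly exothermic. It reasoned that the transition state should be early, with a long forming bond. The forecaster expected the neighbouring sulfonamide group to shift this only a little. The forecaster expected some cost from the tether, which should force a less than ideal attack angle on C5. The forecaster thought the same tether would shorten the forming bond slightly.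

Now, how long is the forming bond at the transition state? The computed structure shows a C5-C3 length of 2.39 Å at the saddle point, alongside C8-C5 at 1.34 Å at the saddle. The guess of 2.29 Å for C5-C3 lay 0.10 Å too short. For comparison, the calculation yields C8-C5 measuring 1.32 Å at the start of the path and C8-C5 at 1.48 Å at the path's end. The new ring bond appears as C5-C3 at 1.53 Å at the product end.

How high is the barrier? Barriers start from the minimum at the start of the path, in gas-phase electronic energy. The source of both geometries and energies is a neural network potential, OrbMol v2. The computation gives a 1.7 kcal/mol barrier. The blind forecast of 6.5 kcal/mol for the barrier ended up 4.8 kcal/mol too high. And where does the step land? Closure of the ring comes with a -35.5 kcal/mol reaction energy, between the minima at either end. The path began from a single initial conformer. The potential mimics ωB97M-V with def2-TZVPD.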